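`[CH:2]1=[CH:7][CH2:3][S:6][CH:1]=[CH:8]1`

Question: what does replacing the hydrogen on C2 of `C1=CCSC=C1` by a 4-cyanophenyl group, which gives `N#Cc1ccc(C2=CCSC=C2)cc1`, do to the barrier of the ring opening?

The ring of `C1=CCSC=C1` has six atoms, one sulfur and five carbons. The step is drawn as `[CH:2]1=[CH:7][CH2:3][S:6][CH:1]=[CH:8]1>>[CH:2](/[CH:7]=[CH2:3])=[CH:8]/[CH:1]=[S:6]`. The bond that breaks is S6-C3, between the sulfur and the saturated ring carbon. C7-C2 drops to a single bond, and C8-C1 drops to a single bond. C7-C3 rises to a double bond, C2-C8 rises to a double bond, and S6-C1 rises to a double bond. The product is an open chain with a methylene end at C3 and a thiocarbonyl at C1.

The varied position is C2. This atom holds no bond that breaks. It is bonded to C7 and C8, and it stands two bonds from C3 and three from S6. The group sits on neither end of the breaking bond. It stays on C2 from the ring to the open chain.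

The forecaster reasoned that a group on this interior carbon should have no strong direct effect on the breaking bond. It reasoned that the group's influence would come through conjugation with the delocalized transition state. The forecaster pictured the 4-cyanophenyl group as a pi acceptor and a polarizable unit. The forecaster judged that this group should stabilize the delocalized transition state more than the localized reactant. The forecaster expected the 4-cyanophenyl member to have the lower barrier and expected conjugation alone to set the size of the gap.

What follows is electronic energy at ωB97M-V/def2-TZVP on geometries from B3LYP-D3(BJ)/def2-SVP in the gas phase wherever nothing else is named, with each barrier counted from the reactant at its lowest located minimum. On the direction of the effect, the blind forecast that the 4-cyanophenyl member would have the lower barrier does not hold: the barrier in electronic energy above the reactant at its lowest located minimum at ωB97M-V/def2-TZVP//B3LYP-D3(BJ)/def2-SVP in the gas phase for the 4-cyanophenyl member, 33.1 kcal/mol, is higher than that for the hydrogen member, 31.9 kcal/mol. The blind forecast of 1.0 kcal/mol for the gap by which the 4-cyanophenyl member would lie below the other, both barriers taken in electronic energy above the reactant at its lowest located minimum at ωB97M-V/def2-TZVP//B3LYP-D3(BJ)/def2-SVP in the gas phase, came out 2.2 kcal/mol too large. Between the two members, the barrier in electronic energy above the reactant at its lowest located minimum at ωB97M-V/def2-TZVP//B3LYP-D3(BJ)/def2-SVP in the gas phase of the 4-cyanophenyl member lies 1.2 kcal/mol above that of the hydrogen member.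

The next thing to examine is the transition state of each member. By bond order is meant the Wiberg bond order in the IAO basis, by charge the IAO charge, at B3LYP-D3(BJ)/def2-SVP. The bond to ask about is S6-C3, along with the charges on its two end atoms. The two members are about the same in the S6-C3 distance, the charge on S6 and the charge on C3, all at the transition state. Along the path, the transition state is late in both members.

The remaining question is where the step ends for each member. The reaction energy in electronic energy between the reactant and the product, each at its lowest located minimum at ωB97M-V/def2-TZVP//B3LYP-D3(BJ)/def2-SVP in the gas phase for the hydrogen member, 18.2 kcal/mol, is lower than that for the 4-cyanophenyl member, 20.4 kcal/mol.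

The two members can also be set side by side at the level used for the geometries. The barrier in electronic energy above the reactant at its lowest located minimum at B3LYP-D3(BJ)/def2-SVP in the gas phase for the 4-cyanophenyl member, 25.2 kcal/mol, is higher than that for the hydrogen member, 24.1 kcal/mol.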